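The question is how the step `C[CH:9](C)[NH:1][NH:3][C:2](N)=[CH2:8]>>C[C:9](C)=[NH:1].[H]/[N:3]=[C:2](\N)[CH3:8]` runs, how high its barrier stands and what its transition state looks like.

The forecaster could see the structures, the bonds that change, the level and the medium. It could see no number of the calculation: no energy, no length and no bond order. The drawing itself tells a good deal. C9 carries two methyl groups and H9, and it is bonded to N1. N1 is bonded to N3, and each of these two nitrogens carries one hydrogen. C2 carries an amino group and is doubly bonded to C8, the methylene end. C8-H9 forms, while H9-C9 and N3-N1 break. C9-N1 rises to a double bond, C2-N3 rises to a double bond, and C8-C2 drops to a single bond. The reacting atoms H9, C9, N1, N3, C2 and C8 form a ring of six atoms at the transition state. Two fragments leave, `C[C:9](C)=[NH:1]` from the C9 side and `[H]/[N:3]=[C:2](/[CH3:8])N` from the C2 side.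

The forecaster reasoned that the weak link between the two nitrogens would make stretching N3-N1 cheap. It argued that this weakness was what would make a single concerted fragmentation accessible. The amino group on C2 should make C8 a willing acceptor of H9. The forecaster expected the same group to stabilise the fragment forming on that side. The two methyl groups on C9 should weaken H9-C9 and should stabilise the emerging imine carbon. The forecaster expected a barrier clearly below that of a plain hydrocarbon fragmentation of this kind. It pictured H9 in transit between C9 and C8. It thought N3-N1 would be stretched well beyond its normal length but would remain unsevered. The forecaster argued that trading a weak nitrogen-nitrogen bond and a carbon-carbon double bond for two carbon-nitrogen double bonds should release much energy. The forecaster reasoned that the saddle should therefore not lie late. The forecaster concluded that the transition state would be central, with hydrogen transfer and nitrogen-nitrogen cleavage advancing together.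

The energy comes next. Barriers are counted from the minimum at the reactant end of the path; unless something else is named they are given in electronic energy, in the gas phase, at B3LYP-D3(BJ)/def2-SVP. The climb to the saddle point comes out as a barrier in electronic energy above the minimum at the reactant end of the path at B3LYP-D3(BJ)/def2-SVP in the gas phase that comes to 38.3 kcal/mol. The blind forecast of 33.0 kcal/mol for the barrier in electronic energy above the minimum at the reactant end of the path at B3LYP-D3(BJ)/def2-SVP in the gas phase was 5.3 kcal/mol too low. For the step as a whole the calculation reaches a reaction energy of -22.1 kcal/mol in electronic energy between the minima at the two ends of the path at B3LYP-D3(BJ)/def2-SVP in the gas phase. The path has a single stage.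

The geometry of the saddle point is the next question. For the bond that forms, the optimised structure has a C8-H9 distance of 1.60 Å at the transition state. The forecast of 1.45 Å for C8-H9 was 0.15 Å too short. The same bond stands at a C8-H9 distance of 1.10 Å at the product end of the path. H9 starts out on C9, with an H9-C9 distance of 1.11 Å at the reactant end of the path, and the saddle point has an H9-C9 distance of 1.24 Å at the transition state. C8-H9 at the transition state, 1.60 Å, is longer than H9-C9, 1.24 Å. The link between the nitrogens starts with an N3-N1 distance of 1.39 Å at the reactant end of the path, and the computed saddle point has an N3-N1 distance of 1.98 Å at the transition state. The forecast of 1.95 Å for N3-N1 was 0.03 Å too short, which counts as a hit.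

The motion across the saddle carries a single imaginary frequency of 696i cm-1. C8-H9 makes up 55% of the stretching of the three forming and breaking bonds in the imaginary mode, and H9-C9 makes up 36% of the stretching of the three forming and breaking bonds in the imaginary mode. N3-N1 makes up 8% of the stretching of the three forming and breaking bonds in the imaginary mode.

What remains is how far the bonds have come. By bond order is meant the Wiberg bond order in the IAO basis, by charge the IAO charge. The three bonds that form or break show a C8-H9 bond order of 0.29 at the transition state, an H9-C9 bond order of 0.61 and an N3-N1 bond order of 0.51. The bond order of H9-C9 at the transition state, 0.61, is larger than that of N3-N1, 0.51. The three bonds that keep their atoms show a C9-N1 bond order of 1.27 at the transition state, a C2-N3 bond order of 1.40 and a C8-C2 bond order of 1.37. At N1 the calculation has -0.31 e on N1 at the reactant end of the path, set beside -0.38 e on N1 at the transition state. N3 has -0.27 e on N3 at the reactant end of the path, set beside -0.40 e on N3 at the transition state. C8-H9 has made 30% of its change in bond order, and H9-C9 has made 34% of its change in bond order. N3-N1 has made 52% of its change in bond order. At the transition state, C8-H9 is less advanced than N3-N1, and at the transition state, N3-N1 is further along than H9-C9. Nitrogen-nitrogen cleavage thus runs ahead of hydrogen transfer, whereas the forecaster expected the two to advance together. On average the three forming and breaking bonds stand at 39% of their change in bond order at the transition state, and the structure has a synchronicity of 0.83 at the transition state. The blind forecast that the transition state would be central does not hold: this is an early transition state.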